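Read from left to right, the drawing is `CC[C@@:4]1(c2cccc(C#N)c2)[CH2:6][C:2](=O)[O:9]1>>CC[C:4](c1cccc(C#N)c1)=[CH2:6].O=[C:2]=[O:9]`, and an ethyl group and an aryl ring sit on C4, with a cyano group on that aryl ring at the position meta to C4.

As drawn, from left to right, this step is a loss of carbon dioxide from a beta-lactone ([2+2] cycloreversion to an alkene).

The reactant `CC[C@@:4]1(c2cccc(C#N)c2)[CH2:6][C:2](=O)[O:9]1` is a four-membered lactone, and its ring runs from C4 through C6 and C2 to O9 and back to C4. C4 bears four different groups and is drawn as a stereocentre of one configuration. Its ethyl group is joined to it through a methylene carbon, and its aryl ring directly. C6 is a ring methylene carbon, with two hydrogens as its sole substituents. C2 is the carbonyl carbon of the lactone and carries an exocyclic oxygen, while O9 is the ring oxygen, bonded to C2 and C4.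

Two bonds of the ring break, C6-C2 and C4-O9, and these two share no atom. C6-C4 rises to a double bond, and O9-C2 rises to a double bond. The two products are the alkene `[CH2:6]=[C:4](CC)c1cccc(C#N)c1` and carbon dioxide `O=[C:2]=[O:9]`. C4 and C6 end up in the alkene, where C6 is the methylene end and C4 is no longer a stereocentre. C2 and O9 end up in carbon dioxide, where C2 carries O9 and the former carbonyl oxygen, with a double bond to each.

The structures are the gas-phase ones throughout, and a solvent model is laid on them in single-point calculations; as its zero a barrier has the reactant at its lowest located minimum; all barriers rest on electronic energies from B3LYP-D3(BJ)/def2-SVP.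

For this step a barrier of 33.9 kcal/mol in the gas phase stands beside one of 31.5 kcal/mol in a conductor-like polarizable continuum model of toluene, and the shift is -2.4 kcal/mol.

In the class as counted, 172 steps, eight of ten shifts lie from -3.5 kcal/mol to -0.3 kcal/mol, around a median of -2.1 kcal/mol; this step belongs to those counted and lies within that span.

Should a further step of the class come up, the estimate of the barrier in the conductor-like model of toluene is the value in the gas phase less 2.1 kcal/mol; the margin that goes with the estimate is 1.8 kcal/mol, the span's greatest distance from the median; what the margin covers is the shift's spread among the counted steps, not a model's error; the margin of this class is larger than half of its median shift (1.8 kcal/mol against 2.1 kcal/mol): in eight of ten counted steps the barrier shifts the same way, by -3.5 kcal/mol at one end and -0.3 kcal/mol at the other.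

This step's barrier by the rule is 33.9 kcal/mol less 2.1 kcal/mol, which is 31.8 kcal/mol; the barrier computed in the conductor-like model of toluene is 31.5 kcal/mol, so that 0.3 kcal/mol lies between the two, inside the margin; had nothing been taken off, 2.4 kcal/mol would lie between the two.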